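`[CH:6]#[N+:1][CH2-:5].C[Si](C)(C)C[C:3]#[CH:7]>>C[Si](C)(C)C[C:3]1=[CH:7][CH2:5][N:1]=[CH:6]1`

`[CH:6]#[N+:1][CH2-:5].CC(C)(C)[C:3]#[CH:7]>>CC(C)(C)[C:3]1=[CH:7][CH2:5][N:1]=[CH:6]1`

Read from left to right, both reactions drawn here are of one class: each is a 1,3-dipolar cycloaddition of a nitrile ylide to an alkyne.

Same in the (trimethylsilyl)methyl member and the tert-butyl member: the nitrile ylide and the reacting atoms. The ylide is a three-atom chain. C6, a terminal carbon carrying one hydrogen, is triple-bonded to N1, which has the formal positive charge, and N1 is singly bonded to C5, a methylene carbon with the formal negative charge. Its partner is a terminal alkyne, with C7 carrying the hydrogen and C3 carrying the substituent. Two bonds form: C6-C3 and C5-C7. No bond breaks as drawn. C3-C7 is triple in the alkyne and double in the product, and the nitrogen-carbon triple bond of the ylide is double in the product. The one change between the members is the group on C3, an atom that takes a new bond. In the (trimethylsilyl)methyl member that group is a methylene carbon carrying a trimethylsilyl group, with silicon two bonds from C3. In the tert-butyl member it is a quaternary carbon carrying three methyl groups. Each product is a five-membered ring of C3, C7, C5, N1 and C6, with the group on C3 and C5 as the ring methylene.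

No lower barrier is named where the two lie within 1.0 kcal/mol; both kinds of energy are computed on one set of geometries, optimised at B3LYP-D3(BJ)/def2-SVP, with the harmonic frequencies from there; every barrier below is computed at B3LYP-D3(BJ)/def2-SVP in the gas phase; the two barriers have the same kind of zero: the separated molecules; the free energies are for 298.15 K, each molecule taken as an ideal gas at 1 atm; the free energy, unlike the electronic energy, counts that two separate molecules give up free motion to reach one saddle point.

In electronic energy the barrier is 7.8 kcal/mol for the (trimethylsilyl)methyl member and 7.2 kcal/mol for the tert-butyl member; the gap, 0.6 kcal/mol, is too close to call.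

For the (trimethylsilyl)methyl member the barrier in free energy is 20.6 kcal/mol, for the tert-butyl member it is 19.3 kcal/mol: the tert-butyl member has the lower barrier, by 1.3 kcal/mol.

The change from electronic energy to free energy moves the (trimethylsilyl)methyl member's barrier by +12.8 kcal/mol and the tert-butyl member's by +12.1 kcal/mol; the gap, the tert-butyl member's barrier less the (trimethylsilyl)methyl member's, goes from -0.6 kcal/mol to -1.3 kcal/mol: a move of 0.7 kcal/mol.

Among 164 counted pairs that 191 reactions of the class form, the same change of the kind of energy moves a barrier by 12.4 kcal/mol in the median and a pair's gap by 0.5 kcal/mol, sizes without sign; eight of ten gaps move by 1.1 kcal/mol or less; among the 113 pairs with a called gap in electronic energy the order is the same in free energy for 100, the other way round for 1 and too close to call for 12; this pair is one of those counted.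

Should a further pair of this class come up, the estimate of the gap in free energy is the gap in electronic energy, to within 1.1 kcal/mol in eight cases of ten; the barriers themselves move at least twice as far: 12.4 kcal/mol in the median against 0.5 kcal/mol; these numbers leave aside how near the harmonic treatment comes to the truth.

Worked on this pair: a move of 0.7 kcal/mol, within the allowance of 1.1 kcal/mol; in electronic energy the two are too close to call; in free energy the tert-butyl member has the lower barrier.

How often such an estimate holds was counted on some computed cases of the class; for further cases it may hold less often.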